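Which bonds change in `O=C1C=C(Cl)C(=O)[CH:5]=[CH:1]1.C[C:7](=[O:2])[O:10][OH:6]>>O=C1C=C(Cl)C(=O)[C@H:5]2[C@@H:1]1[O:6]2.C[C:7]([OH:2])=[O:10]`, and what barrier does this step have in two kinds of calculation? As drawn, from left to right, this step is an epoxidation of an alkene by a peracid (the Prilezhaev reaction).

Three bonds have to be made, C1-O6, C5-O6 and H6-O2, and two have to be broken, O6-H6 and O6-O10. Three further bonds change their order: C1-C5 drops to a single bond, O10-C7 rises to a double bond, and C7-O2 drops to a single bond.

The alkene `O=C1[CH:1]=[CH:5]C(=O)C(Cl)=C1` is a chlorobenzoquinone, a six-membered ring with two carbonyl groups opposite each other and two carbon-carbon double bonds. C1-C5 is the double bond that reacts. C1 and C5 each bear one hydrogen, and each is bonded to a different ring carbonyl carbon. The chlorine is bonded to the other ring double bond, on the carbon next to the carbonyl carbon that C5 is bonded to. That double bond and the two carbonyl groups are untouched in this step.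

The peracid `C[C:7](=[O:2])[O:10][OH:6]` is peracetic acid. C7 bears a methyl group, a double bond to O2 and a single bond to O10; O10 is bonded to O6, and O6 carries H6. O6 is the oxygen handed over to the alkene, and H6 passes to O2.

New in the product `O=C1C=C(Cl)C(=O)[C@@H:5]2[O:6][C@H:1]12` is a three-membered ring of C1, C5 and O6, fused to the six-membered ring; C1 and C5 each now bear O6, one hydrogen and a carbonyl carbon. The other product, `C[C:7](=[O:10])[OH:2]`, is acetic acid, with the former H6 on O2 and O10 as its carbonyl oxygen.

Counted from the separated molecules: electronic energies, gas phase, geometries from B3LYP-D3(BJ)/def2-SVP throughout. This step's barrier reads 17.7 kcal/mol at B3LYP-D3(BJ)/def2-SVP and 20.4 kcal/mol at B3LYP-D3(BJ)/def2-TZVP, a move by +2.7 kcal/mol. The 149 steps of its class computed alike show +1.9 kcal/mol in the median for that change, eight of ten between +0.8 kcal/mol and +3.1 kcal/mol: this step lies inside that span. A next step of this class computed alike: its barrier at B3LYP-D3(BJ)/def2-SVP plus the class's median, give or take 1.2 kcal/mol, is what to expect at B3LYP-D3(BJ)/def2-TZVP: it held in eight of ten or more of these steps. On this step itself 17.7 kcal/mol with the median added gives 19.6 kcal/mol, 0.8 kcal/mol from the 20.4 kcal/mol at B3LYP-D3(BJ)/def2-TZVP: within that allowance.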